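The forecaster looked at this reaction and thought first of the bonds that must form: `N12[C@H](SCC(=C1C(=O)O)[CH:8]=[CH2:6])[C@H](NC(=O)Cc1nc(sc1)N)C2=O.[N+:1](#[C:3]C1CCCCC1)[O-:4]>>C(C(=O)N[C@@H]1C(=O)N2[C@@H]1SCC([C@@H:8]1[CH2:6][C:3](=[N:1][O:4]1)C1CCCCC1)=C2C(O)=O)c1csc(N)n1`.

As drawn, the step is a cycloaddition of a nitrile oxide to a terminal alkene.

In the substrate C6 is the terminal carbon of the vinyl group and C8 is its inner carbon, joined to the ring double bond. In the cyclohexyl nitrile oxide C3 bears the cyclohexyl ring and is triple-bonded to N1, and N1 is bonded to O4. In the product C6-C3 and C8-O4 are new bonds, and they close a new ring.

How would these bonds compare at the saddle point? The forecaster was given the drawings, the changing bonds, the method and the questions, and no number. The forecaster reasoned that both new bonds would form in a single step, though not at the same rate. The forecaster reasoned that C6-C3 should be the faster of the pair, because overlap between carbons would be the stronger interaction and C6 would be open. The forecaster judged that C8-O4 would be the slower, because C8 would carry the ring alkene and develop delocalised character through conjugation with the ring double bond and the carboxylic acid. The forecaster expected C6-C3 to be the shorter of the two distances at the saddle point.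

How high should the barrier be? The forecaster reasoned from simple nitrile oxides adding to unactivated alkenes. The forecaster thought that conjugation of the vinyl group should lower that barrier slightly, since the extended system would have a smaller orbital gap with the dipole. The forecaster assumed that the cyclohexyl ring would add a mild cost. The forecaster argued that the acid, amide and amino groups could bind the oxygen of the nitrile oxide in the reactants, and that this binding would be partly lost when the dipole moved over to the vinyl group. The forecaster concluded that this loss should raise the barrier, and that the effects would balance in one estimate.

What height comes out of the calculation? The neural network potential OrbMol v2 supplied the structures and energies. The potential was built to copy ωB97M-V with def2-TZVPD. A small network taught on related steps at the potential's target DFT level corrected both geometries and energies. Values are gas-phase electronic energy, counted from the partners' complex. The calculation finds an activation barrier of 18.7 kcal/mol. The blind forecast of 15.0 kcal/mol for the barrier proved 3.7 kcal/mol too low. A single conformer and arrangement of the partners was followed, and a lower one is not ruled out.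

For the step as a whole there is an energy change of -40.2 kcal/mol, from start to end of the path.

How far have the bonds changed at the transition state? GFN2-xTB provided charges and Wiberg bond orders. At the transition state the new bonds stand at a bond order of 0.28 for C6-C3 at the transition state and a bond order of 0.16 for C8-O4. Within the vinyl group and the nitrile oxide the same structure has a bond order of 1.60 for C6-C8, a bond order of 2.09 for C3-N1 and a bond order of 1.39 for N1-O4. The substrate has taken up electron density at the saddle point, and the cyclohexyl nitrile oxide has given up electron density at the transition state.

What of the distances? In the product the new bonds measure a C6-C3 distance of 1.50 Å at the product end of the path and a C8-O4 distance of 1.45 Å in the path's last minimum.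

The optimised saddle point shows a C6-C3 distance of 2.13 Å in the transition state. The guess of 2.23 Å for C6-C3 was 0.10 Å too long.

For the carbon-oxygen bond it has C8-O4 at 2.33 Å in the transition state. The forecast of 2.42 Å for C8-O4 turned out 0.09 Å too long.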